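Which bonds have to be made and broken in `Clc1ccc([C:7]2=[CH:1][CH2:4]C[CH2:3]2)cc1>>Clc1ccc([C:7]2=[CH:3]C[CH:4]=[CH:1]2)cc1.[H][H]`? As drawn, from left to right, this step is a loss of dihydrogen from a five-membered ring (a 1,4-elimination across the ring). H4-H3 forms, H4-C4 breaks and C3-H3 breaks. The two hydrogens come from two different ring carbons and leave as one molecule, `[H][H]`.

What is the reactant, and what sits at the reacting atoms? The reactant is `Clc1ccc([C:7]2=[CH:1][CH2:4]C[CH2:3]2)cc1`, a cyclopentene with a para-chlorophenyl group on C7. The ring runs from C7 through C1, C4, an unlabelled methylene carbon and C3 back to C7, and its double bond joins C7 and C1. C4 is a methylene carbon bearing H4 and a second hydrogen, and it is bonded to C1. C3 is a methylene carbon bearing H3 and a second hydrogen, and it is bonded to C7.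

What is new in the product? The ring of `Clc1ccc([C:7]2=[CH:3]C[CH:4]=[CH:1]2)cc1` is a cyclopentadiene. C4-C1 rises to a double bond. C7-C3 rises to a double bond. C1-C7 drops to a single bond. C4 and C3 now each bear one hydrogen.

The geometries come from B3LYP-D3(BJ)/def2-SVP; the barriers, electronic energies in the gas phase, count from the reactant at its lowest located minimum. This step's barrier is 65.7 kcal/mol at M06-2X/def2-TZVP and 64.6 kcal/mol at ωB97M-V/def2-TZVP: it moves by -1.1 kcal/mol. The 266 steps of its class computed alike show -1.1 kcal/mol in the median for that change, eight of ten between -1.7 kcal/mol and -0.9 kcal/mol: this step lies inside that span. What carries over to a next step computed alike is the barrier at M06-2X/def2-TZVP plus the class's median, with an allowance of 0.6 kcal/mol, as an estimate of the barrier at ωB97M-V/def2-TZVP: eight of ten or more of the counted steps lay inside. Before anything is added, this step's two barriers stand 1.1 kcal/mol apart; the class's median added gives a sum of 64.6 kcal/mol, 0.0 kcal/mol away: within the allowance. The 266 steps counted include this step.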